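Question: how high is the barrier of the cycloaddition `Br[C:3]([CH:1]=[CH2:5])=[CH2:4].O=C(C(F)(F)F)[CH:2]=[CH2:8]>>O=C(C(F)(F)F)[C@@H:2]1[CH2:4][C:3](Br)=[CH:1][CH2:5][CH2:8]1`, and on which choices does the quoted number depend?

Read the structures as drawn. The diene `[CH2:5]=[CH:1][C:3](=[CH2:4])Br` carries a bromine atom on C3, next to the methylene end C4, while C1 and the other methylene end C5 bear hydrogen alone. The second partner `[CH2:8]=[CH:2]C(=O)C(F)(F)F` has a trifluoromethyl ketone group on C2, and C8 is an unsubstituted methylene end. C5-C8 forms and C4-C2 forms. C5-C1, C3-C4 and C8-C2 each drop to a single bond, and C1-C3 rises to a double bond. The product `O=C([C@H]1CCC=C(Br)C1)C(F)(F)F` is a six-membered ring. At the saddle point the reacting atoms form a ring of six atoms, in the endo shape, with the ketone's carbonyl group s-cis to the reacting C8-C2 double bond.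

The forecaster reasoned that the bromine would neither help nor hinder the diene strongly. It reasoned that the trifluoromethyl ketone should pull down the empty orbital of the second partner. A low barrier for this type of ring closure was therefore expected. For the reaction energy, the forecaster argued that turning two pi bonds into two sigma bonds should release much energy. It thought that the substituents would change this only slightly, and that lost conjugation in the ketone partner should take a little away.

An energy needs its convention stated: unless something else is named, an energy here is an electronic energy at ωB97M-V/def2-TZVP on geometries from B3LYP-D3(BJ)/def2-SVP in the gas phase, and a barrier is counted from the separated molecules. For this saddle point the calculation finds a 13.7 kcal/mol barrier in electronic energy above the separated molecules at ωB97M-V/def2-TZVP//B3LYP-D3(BJ)/def2-SVP in the gas phase. The blind forecast of 13.5 kcal/mol for the barrier in electronic energy above the separated molecules at ωB97M-V/def2-TZVP//B3LYP-D3(BJ)/def2-SVP in the gas phase came out 0.2 kcal/mol too low, which counts as a hit. On the energy of the product side: the blind forecast of -38.0 kcal/mol for the reaction energy in electronic energy between the separate, relaxed molecules of the two sides at ωB97M-V/def2-TZVP//B3LYP-D3(BJ)/def2-SVP in the gas phase came out 9.7 kcal/mol too high.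

Now the level of theory, on the same geometries: the barrier in electronic energy above the separated molecules in the gas phase, always with the saddle point and the minima on both sides as optimised at B3LYP-D3(BJ)/def2-SVP, comes to 6.1 kcal/mol at B3LYP-D3(BJ)/def2-SVP, 5.3 kcal/mol at B3LYP-D3(BJ)/6-31G(d), 4.5 kcal/mol at PBE0-D3(BJ)/def2-SVP and 13.7 kcal/mol at ωB97M-V/def2-TZVP. Turning to the shifts, set against B3LYP-D3(BJ)/def2-SVP, B3LYP-D3(BJ)/6-31G(d)//B3LYP-D3(BJ)/def2-SVP moves the barrier, counted from the separated molecules, by 0.8 kcal/mol, which counts as about the same, both in electronic energy in the gas phase. With the other functional, set against B3LYP-D3(BJ)/def2-SVP, PBE0-D3(BJ)/def2-SVP//B3LYP-D3(BJ)/def2-SVP lowers the barrier, counted from the separated molecules, by 1.5 kcal/mol, both in electronic energy in the gas phase.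

The medium comes next. For toluene, going from the gas phase to a conductor-like polarizable continuum model of toluene at B3LYP-D3(BJ)/def2-SVP, in electronic energy, moves the barrier, counted from the separated molecules, by 0.7 kcal/mol, which counts as about the same. In its second model, going from the gas phase to the SMD (solvation model based on density) continuum model of toluene at B3LYP-D3(BJ)/def2-SVP, in electronic energy, moves the barrier, counted from the separated molecules, by 0.7 kcal/mol, which counts as about the same. For acetonitrile, going from the gas phase to a conductor-like polarizable continuum model of acetonitrile at B3LYP-D3(BJ)/def2-SVP, in electronic energy, lowers the barrier, counted from the separated molecules, by 1.6 kcal/mol. Finally, going from the gas phase to the SMD (solvation model based on density) continuum model of acetonitrile at B3LYP-D3(BJ)/def2-SVP, in electronic energy, lowers the barrier, counted from the separated molecules, by 2.1 kcal/mol.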